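Student: If someone sees only the drawn structures of this step, how high would they put the barrier, and how does the calculation answer?

Let us begin with what the forecaster could see, and what not. It had the two drawn structures, the reactant `C[N:7](CN)[O:4][C:2](C)(C)C` and the product `C[N+:7](CN)([O-:4])[C:2](C)(C)C`, and the list of bonds that change. It had no energy, no length and no charge from any calculation. What the drawings show is plain enough. In the reactant, C2 carries three methyl groups and is bonded to O4, and O4 is bonded to N7. N7 also carries a methyl group and an aminomethyl group. In the product, C2 sits on N7, which now has a formal positive charge, and O4 keeps only its bond to N7 and has a formal negative charge. C2-O4 breaks and C2-N7 forms, while the link between O4 and N7 stays drawn as it was. The carbon moves from one atom to its neighbour.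

From this the forecaster reasoned as follows. It reasoned that a product with separated formal charges should lie above the neutral reactant when nothing surrounds the molecule. The forecaster concluded that the transition state would therefore be late. It pictured the migration as passing through a triangle of C2, O4 and N7. The forecaster thought that a tertiary carbon could take on cationic character while it travels, so that both changing bonds should be long at the saddle point. The forecaster argued that the energy cost of reaching the product and the awkward triangular approach should make the barrier high.

Now to the optimised structures, geometry first. The bond that has to give way starts with C2-O4 measuring 1.45 Å at the reactant end of the path. At the saddle point the calculation finds C2-O4 measuring 2.07 Å at the transition state. On that distance, the forecast of 2.10 Å for C2-O4 was 0.03 Å too long, which counts as a hit. The other side of the triangle is the new contact of the carbon with nitrogen, and there the optimised saddle point has C2-N7 measuring 2.03 Å. The forecast of 2.00 Å for C2-N7 was 0.03 Å too short, which counts as a hit. Once the shift is complete, the path ends with C2-N7 measuring 1.58 Å at the product end of the path. The saddle point itself is marked by a single imaginary frequency of 628i cm-1, and within that mode C2-N7 makes up 50% of the stretching of the two forming and breaking bonds in the imaginary mode.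

Next comes the question of how high the saddle point lies. A word on conventions is needed here: barriers are counted from the minimum at the reactant end of the path; unless something else is named they are given in electronic energy, in the gas phase, at ωB97M-V/def2-TZVP//B3LYP-D3(BJ)/def2-SVP. The two ends of the path are separated by a 17.8 kcal/mol reaction energy in electronic energy between the minima at the two ends of the path at ωB97M-V/def2-TZVP//B3LYP-D3(BJ)/def2-SVP in the gas phase. For the climb itself the computed result is a 75.4 kcal/mol barrier in electronic energy above the minimum at the reactant end of the path at ωB97M-V/def2-TZVP//B3LYP-D3(BJ)/def2-SVP in the gas phase. Set against this number, the blind forecast of 43.0 kcal/mol for the barrier in electronic energy above the minimum at the reactant end of the path at ωB97M-V/def2-TZVP//B3LYP-D3(BJ)/def2-SVP in the gas phase was 32.4 kcal/mol too low.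

What remains is where on the way from reactant to product the saddle point stands, and for this one has to look at the bonding and not only at distances. Another convention first: charges are IAO charges and bond orders are Wiberg bond orders in the IAO basis, at B3LYP-D3(BJ)/def2-SVP. By this count, C2-O4 has made 73% of its change in bond order at the transition state, and C2-N7 has made 43% of its change in bond order. Over both bonds, the two forming and breaking bonds have made 58% of their change in bond order on average. Concerning the position of the saddle point, the blind forecast that the transition state would be late does not hold: the saddle point is central.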